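The drawn step, for later me: `COC[S-:7].C[S:1][S:9]c1ccc(F)cc1>>COC[S:7][S:9]c1ccc(F)cc1.C[S-:1]`. On the left, S7 carries the formal negative charge and sits on a methylene carbon, and that carbon also bears a methoxy group. In the disulfide, S1 bears a methyl group and S9 bears a benzene ring with a fluorine para to it. Neither of those two sulfurs has a formal charge. On the right, the charge stands on S1, which keeps only its methyl group, and S7 and S9 share a bond. Two bonds change: S7-S9 forms and S9-S1 breaks. The methyl group, the methoxy group and the fluorinated ring keep their bonds. As drawn, from left to right, this step is a thiol-disulfide exchange, in which a thiolate attacks one sulfur of a disulfide and the other sulfur leaves as a thiolate. This calculation treats one thiolate anion and one disulfide in a continuum model of the solvent, with no explicit solvent molecule and with no thiol or added base. Partner A is `COC[S-:7]`, which bears S7, and partner B is `C[S:1][S:9]c1ccc(F)cc1`, which bears S1 and S9.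

Open questions, in the order I want them. Which way does charge run between the partners? How far apart are the three sulfurs at the top of the path, and has either bond come further than the other? How high is that top, and where does the step end?

Start with the frontier orbitals, since two pairings are on offer, one in each direction. The gap from the HOMO of partner B to the LUMO of partner A at B3LYP-D3(BJ)/ma-def2-SVP (with p functions on hydrogen), 7.2 eV, is larger than the gap from the HOMO of partner A to the LUMO of partner B at B3LYP-D3(BJ)/ma-def2-SVP (with p functions on hydrogen), 3.4 eV.

Now the saddle point itself, which has a single imaginary frequency of 104i cm-1. The reacting sulfurs there stand at lengths of 2.46 Å for S7-S9 and 2.55 Å for S9-S1 at the transition state. For comparison, the optimised ends of the path have an S9-S1 distance of 2.11 Å at the reactant end of the path and an S7-S9 distance of 2.12 Å at the product end of the path.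

Next come bond orders and charges: the charges are IAO charges and the bond orders are of Wiberg's kind, in the IAO basis, at B3LYP-D3(BJ)/ma-def2-SVP (with p functions on hydrogen). The transition state has S7-S9 with a bond order of 0.51 at the transition state and S9-S1 with a bond order of 0.44. S7-S9 has made 53% of its change in bond order, and S9-S1 has made 56% of its change in bond order. Which bond has come further, then? S9-S1 and S7-S9 are about equally far along at the transition state, and the transition state is central.

Back to the charge question, atom by atom along the chain of sulfurs. The attacking sulfur has S7 with a charge of -0.87 e at the reactant end of the path and S7 with a charge of -0.39 e at the transition state. The sulfur in the middle has S9 with a charge of 0.03 e at the reactant end of the path and S9 with a charge of 0.01 e at the transition state. The sulfur that departs with the methyl group has S1 with a charge of -0.01 e at the reactant end of the path and S1 with a charge of -0.45 e at the transition state. For the whole molecule that attacks, partner A has given up 0.57 e of charge at the transition state.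

That leaves the energies. Unless something else is named, an energy here is a free energy (low modes after Grimme, 1 atm) at ωB97M-V/def2-TZVP on geometries from B3LYP-D3(BJ)/ma-def2-SVP (with p functions on hydrogen) in a conductor-like polarizable continuum model of water and a barrier is counted from the complex of the two partners; the geometries were optimised in that medium too. The height of the saddle point comes out as a barrier that comes to 12.3 kcal/mol above the complex of the two partners, in free energy (low modes after Grimme, 1 atm) at ωB97M-V/def2-TZVP//B3LYP-D3(BJ)/ma-def2-SVP (with p functions on hydrogen) in a conductor-like polarizable continuum model of water. The step ends with a reaction energy of 2.8 kcal/mol between the minima at the two ends of the path, in free energy (low modes after Grimme, 1 atm) at ωB97M-V/def2-TZVP//B3LYP-D3(BJ)/ma-def2-SVP (with p functions on hydrogen) in a conductor-like polarizable continuum model of water.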